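What changes in this step, atom by atom, and what margin do I keep on the next one of its kind?

Take the drawing, `C[C:9]1=[CH:10][CH2:5][C:8](c2ccc(C(F)(F)F)cc2)=[CH:3][CH2:7]1>>C[c:9]1[cH:10][cH:5][c:8](-c2ccc(C(F)(F)F)cc2)[cH:3][cH:7]1.[H][H]`, and look at what sits beside C5 and C7: C5 has C8 as a neighbour, which bears a phenyl ring with a trifluoromethyl group para to the ring link, and C7 has C9 as a neighbour, which bears a methyl group.

As drawn, from left to right, this step is a loss of dihydrogen from a cyclohexa-1,4-diene to an arene.

The reactant, `C[C:9]1=[CH:10][CH2:5][C:8](c2ccc(C(F)(F)F)cc2)=[CH:3][CH2:7]1`, is a single molecule whose six-membered carbon ring runs C9, C10, C5, C8, C3, C7. C5 and C7 are its two methylene carbons, para to each other; C5 carries H5 and a second hydrogen, and C7 carries H7 and a second hydrogen. C10 and C3 each carry one hydrogen. On the reactant side, C10-C9 and C3-C8 are drawn as double bonds, and C5-C10, C5-C8, C9-C7 and C7-C3 are drawn as single bonds.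

The product side holds two molecules. One is `C[c:9]1[cH:10][cH:5][c:8](-c2ccc(C(F)(F)F)cc2)[cH:3][cH:7]1`, two benzene rings joined by a single bond, with the methyl group and the trifluoromethyl group each para to that link. The other is `[H][H]`, dihydrogen, the home of the one new bond: H5-H7 forms. Two bonds are gone: H5-C5 breaks, and C7-H7 breaks. Each of C5 and C7 ends with one hydrogen, and the former diene ring is drawn as an arene ring.

Only the level of the energy changes: the geometries are those of B3LYP-D3(BJ)/def2-SVP; electronic energies in the gas phase are used throughout; by reaction energy is meant the difference between the separate, relaxed molecules of the two sides.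

For this step the calculation gives a reaction energy of -0.4 kcal/mol at B3LYP-D3(BJ)/def2-SVP and of -2.4 kcal/mol at B3LYP-D3(BJ)/def2-TZVP: the reaction energy shifts by -2.0 kcal/mol.

In this class, with 117 steps counted, the shift has a median of -1.9 kcal/mol, eight of ten from -2.1 kcal/mol to -1.6 kcal/mol; among those counted, this step lies inside that span.

As to a further step of the class, the reaction energy at B3LYP-D3(BJ)/def2-TZVP is estimated as the one at B3LYP-D3(BJ)/def2-SVP less 1.9 kcal/mol, give or take 0.3 kcal/mol, as far as that span reaches from the median; such a margin covers the move from one level to the other and says nothing of the error left at the second.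

On this step: -0.4 kcal/mol less 1.9 kcal/mol gives -2.3 kcal/mol; the calculation at B3LYP-D3(BJ)/def2-TZVP has -2.4 kcal/mol, 0.1 kcal/mol away, inside the margin. B3LYP-D3(BJ)/def2-TZVP puts this step's reaction energy too low: on the same geometries ωB97M-V/def2-TZVP gives +2.0 kcal/mol. In electronic energy the step is therefore uphill, not downhill.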